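`COC(=O)[C:3](C#N)=[N+:7]=[N-:5].N#C[C:9]#[CH:8]`

The bonds change within a ring of five atoms at the saddle point: C3, N7 and N5 from one molecule, C8 and C9 from the other. The three-atom partner is `COC(=O)[C:3](C#N)=[N+:7]=[N-:5]`, in which C3 carries an ester group and a cyano group and is tied through N7 to the terminal N5. The two-atom partner is `N#C[C:9]#[CH:8]`, an alkyne whose C9 bears a cyano group and whose C8 bears hydrogen.

What must happen for the product `COC(=O)[C@@:3]1(C#N)[N:7]=[N:5][CH:8]=[C:9]1C#N` to appear? Two new bonds are needed. C3-C9 forms and N5-C8 forms. C3-N7 drops to a single bond, and the triple bond C9-C8 is drawn as a double bond in the product. The drawn product has a five-membered ring, and C3 has become a carbon with four different neighbours.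

How high is the saddle point of this step, and how does the answer depend on the level named beside it? A convention comes before any energy: the level is B3LYP-D3(BJ)/def2-SVP in the gas phase and the energies are given in electronic energy, unless something else is named; a barrier is counted from the separated molecules. All structures were optimised at that level, and every other level is a single point on them.

What does the geometry's own level find? For the climb, the optimised structures yield a 17.0 kcal/mol barrier in electronic energy above the separated molecules at B3LYP-D3(BJ)/def2-SVP in the gas phase. Across the whole step comes a reaction energy of -35.2 kcal/mol in electronic energy between the separate, relaxed molecules of the two sides at B3LYP-D3(BJ)/def2-SVP in the gas phase.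

What happens when only the basis set is exchanged for the other double-zeta one? The single points lead to a 15.3 kcal/mol barrier in electronic energy above the separated molecules at B3LYP-D3(BJ)/6-31G(d)//B3LYP-D3(BJ)/def2-SVP in the gas phase. As for the shift, set against B3LYP-D3(BJ)/def2-SVP, B3LYP-D3(BJ)/6-31G(d)//B3LYP-D3(BJ)/def2-SVP lowers the barrier, counted from the separated molecules, by 1.7 kcal/mol, both in electronic energy in the gas phase. The product side is reached with a reaction energy of -39.0 kcal/mol in electronic energy between the separate, relaxed molecules of the two sides at B3LYP-D3(BJ)/6-31G(d)//B3LYP-D3(BJ)/def2-SVP in the gas phase.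

And with the triple-zeta basis set? Here the calculation has a 19.9 kcal/mol barrier in electronic energy above the separated molecules at B3LYP-D3(BJ)/def2-TZVP//B3LYP-D3(BJ)/def2-SVP in the gas phase. In terms of the shift, set against B3LYP-D3(BJ)/def2-SVP, B3LYP-D3(BJ)/def2-TZVP//B3LYP-D3(BJ)/def2-SVP raises the barrier, counted from the separated molecules, by 2.9 kcal/mol, both in electronic energy in the gas phase. The step as a whole comes out with a reaction energy of -30.6 kcal/mol in electronic energy between the separate, relaxed molecules of the two sides at B3LYP-D3(BJ)/def2-TZVP//B3LYP-D3(BJ)/def2-SVP in the gas phase.

What remains is the level with the other functional name and the same triple-zeta basis set. The step as a whole has a reaction energy of -40.3 kcal/mol in electronic energy between the separate, relaxed molecules of the two sides at PBE0-D3(BJ)/def2-TZVP//B3LYP-D3(BJ)/def2-SVP in the gas phase. For the saddle point the result is an 18.5 kcal/mol barrier in electronic energy above the separated molecules at PBE0-D3(BJ)/def2-TZVP//B3LYP-D3(BJ)/def2-SVP in the gas phase. Against the starting level, set against B3LYP-D3(BJ)/def2-SVP, PBE0-D3(BJ)/def2-TZVP//B3LYP-D3(BJ)/def2-SVP raises the barrier, counted from the separated molecules, by 1.6 kcal/mol, both in electronic energy in the gas phase.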